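The bonds to be made and changed can be read, atom by atom, from the labelled reaction: `C[C:6]#[N+:4][CH2-:3].CCS[CH:5]=[CH2:7]>>CCS[C@@H:5]1[CH2:3][N:4]=[C:6](C)[CH2:7]1`. The step drawn here, read from left to right, is a 1,3-dipolar cycloaddition of a nitrile ylide to an alkene.

The ylide is a chain of four heavy atoms: a methyl group on C6, C6 joined by a triple bond to N4, and N4 joined by a single bond to C3, a methylene end. N4 carries a formal plus charge and C3 a formal minus charge. These two charges cancel, so the molecule as a whole is neutral. The alkene is ethyl vinyl sulfide, and its double bond runs between C5 and C7. C5 holds one hydrogen and the sulfur, and the sulfur carries an ethyl group. C7 is the unsubstituted end of the alkene, a methylene with two hydrogens.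

Two bonds form, and each joins the ylide to the alkene. C6-C7 forms between the carbon with the methyl group and the unsubstituted end of the alkene. C3-C5 forms between the methylene end of the ylide and the carbon with the sulfur. C7-C5 drops to a single bond. Every atom of both molecules stays in the product, and the drawn formal charges are gone.

The product is one neutral molecule built on a five-membered ring of one nitrogen and four carbons. C6 keeps its methyl group and is now the imine carbon of the ring, with N4 as the imine nitrogen. C3 and C7 are ring methylene groups, and C5 holds the sulfur, one hydrogen and a defined configuration.

Counted from the separated molecules; in this class two molecules meet at the saddle point; all at B3LYP-D3(BJ)/def2-SVP in the gas phase, the geometries and harmonic frequencies too. Zero-point energy is what a molecule's vibrations keep at absolute zero; a barrier takes in its change from starting point to saddle point. In electronic energy 2.1 kcal/mol, with zero-point energy 3.3 kcal/mol: this reaction's correction comes to +1.2 kcal/mol. 104 reactions of the class are counted: their median correction is +1.4 kcal/mol, and four of five run from +1.0 kcal/mol to +1.6 kcal/mol. Adding 1.4 kcal/mol to the electronic barrier of each of these reactions gave the one with zero-point energy to within 0.4 kcal/mol in at least four cases in five: the margin to keep. This reaction's own sum, 3.5 kcal/mol, misses the computed 3.3 kcal/mol by 0.2 kcal/mol: inside the margin.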